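The bonds to be made in `Fc1ccc([NH2+:6][BH3-:5])cc1.C/[CH:2]=[N:1]/C>>Fc1ccc([NH:6][BH2:5])cc1.C[CH2:2][NH:1]C` are H6-N1 and H5-C2, and the bonds to be broken are H6-N6 and B5-H5. As drawn, from left to right, this step is a transfer of two hydrogens from an amine borane to an imine. On the left, N6 carries H6 and a positive formal charge, B5 carries H5 and a negative formal charge, and N6 is bonded to B5 and to the six-membered ring that bears the fluorine. H5 passes from B5 to C2, and H6 passes from N6 to N1. C2 and N1 are joined by a double bond in `C/[CH:2]=[N:1]/C`. C2-N1 drops to a single bond in `CCNC`.

The saddle point that links these two sides and the minima on both sides were optimised at B3LYP-D3(BJ)/def2-SVP, and every other level is a single point on those geometries. What happens to the barrier on going from that level to PBE0-D3(BJ)/def2-SVP, and what on going to ωB97M-V/def2-TZVP? How high does the barrier stand at each of the three levels? What reaction energy does each one give? Throughout, the level is B3LYP-D3(BJ)/def2-SVP in the gas phase and the energies are given in electronic energy, unless something else is named; a barrier is counted from the separated molecules.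

The shifts come ahead of the barriers themselves. Set against B3LYP-D3(BJ)/def2-SVP, PBE0-D3(BJ)/def2-SVP//B3LYP-D3(BJ)/def2-SVP lowers the barrier, counted from the separated molecules, by 1.3 kcal/mol, both in electronic energy in the gas phase. For the remaining level, set against B3LYP-D3(BJ)/def2-SVP, ωB97M-V/def2-TZVP//B3LYP-D3(BJ)/def2-SVP raises the barrier, counted from the separated molecules, by 7.6 kcal/mol, both in electronic energy in the gas phase.

The barriers stand in the same sequence, opening with the geometry's own level, where the step has a barrier of 2.2 kcal/mol in electronic energy above the separated molecules at B3LYP-D3(BJ)/def2-SVP in the gas phase. Next comes a barrier of 1.0 kcal/mol in electronic energy above the separated molecules at PBE0-D3(BJ)/def2-SVP//B3LYP-D3(BJ)/def2-SVP in the gas phase. The same saddle point also carries a barrier of 17.0 kcal/mol in electronic energy above the complex of the two partners at PBE0-D3(BJ)/def2-SVP//B3LYP-D3(BJ)/def2-SVP in the gas phase. The depth of the complex is no sharp number here: in a double-zeta basis close partners borrow each other's basis functions, and that lowers both the complex and the transition state by a few kcal/mol against the separated molecules.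

One level remains. The third barrier in the series is a barrier of 9.9 kcal/mol in electronic energy above the separated molecules at ωB97M-V/def2-TZVP//B3LYP-D3(BJ)/def2-SVP in the gas phase.

Now the two ends of the step, with `BNc1ccc(F)cc1` and `CCNC` on the right. The calculation assigns the step a reaction energy of -30.8 kcal/mol in electronic energy between the separate, relaxed molecules of the two sides at B3LYP-D3(BJ)/def2-SVP in the gas phase. Next in the sequence stands a reaction energy of -31.7 kcal/mol in electronic energy between the separate, relaxed molecules of the two sides at PBE0-D3(BJ)/def2-SVP//B3LYP-D3(BJ)/def2-SVP in the gas phase. The series closes with a reaction energy of -29.1 kcal/mol in electronic energy between the separate, relaxed molecules of the two sides at ωB97M-V/def2-TZVP//B3LYP-D3(BJ)/def2-SVP in the gas phase.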